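How high is the barrier when this ring sets off from its chair? Here it is on the board: `[CH2:4]1[CH2:1][C@H:7]([CH2:2][CH2:3][C@H:5]1[O:8]c1c2c(cccc2)ncc1)[CH2:6]C(=O)Nc1ccc(cc1)Cl`

What happens here is a cyclohexane ring leaving its chair. We read the moving ring as C7-C2-C3-C5-C4-C1, with C7 and C5 facing each other across it. C7 carries C6, which leads to an amide carbonyl, and the amide nitrogen holds a benzene ring with chlorine opposite that nitrogen. C5 carries O8, an ether oxygen that joins the ring to a quinoline. The chair is the one in which C6 on C7 is equatorial and O8 on C5 is axial. Behind geometries and energies stands OrbMol v2 (a neural network potential). The two minima are a chair and a twist-boat.

The forecaster began from plain cyclohexane, reasoning that only C7 and C5 carried substituents and that they sat across the ring from each other. It judged the start an imperfect chair, with the axial quinolinyl ether meeting gauche contacts with axial hydrogens, though it thought the compact oxygen and an aryl group free to turn outward kept that cost modest. It treated the side chain on C7 as an equatorial bystander with no strong steric role. It pictured the barrier as a half-chair-like state dominated by eclipsing, and it reasoned that flattening near C5 would ease the axial oxygen and bring the crossing slightly below the cyclohexane value. For the twist-boat it gave both substituents outward, pseudo-equatorial positions, and it judged the aromatic arms too far apart to attract each other much without folding. It therefore placed the end somewhat below the cyclohexane figure as well.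

Now we turn to the calculation. The potential imitates ωB97M-V with def2-TZVPD. We follow the ring from start to end along that surface. The zero is the starting form, in gas-phase electronic energy. From the chair, the ring faces a climb of 10.9 kcal/mol to the saddle point. The barrier is that of one starting conformer. On the barrier the forecaster gave 10.0 kcal/mol, which is 0.9 kcal/mol too low. The second minimum sits 6.4 kcal/mol above the first, leaving 4.5 kcal/mol for the reverse step. For end minus start the guess was 4.8 kcal/mol, 1.6 kcal/mol too low. The total pucker of the ring moves from 0.57 Å through 0.58 Å at the saddle to 0.77 Å. Whether this chair is the lower of the two was not computed. On the board we draw a line under the twist-boat. This is the first leg of a ring inversion; the way on to the other chair was not computed.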